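The methoxycarbonyl member: `COC(=O)[N-:9]/[N+:3](C)=[N:5]/C.[CH:4]#[CH:7]>>COC(=O)[N:9]1[N:3](C)[N:5](C)[CH:4]=[CH:7]1`. The methyl member: `C/[N:5]=[N+:3](\C)[N-:9]C.[CH:4]#[CH:7]>>C[N:5]1[N:3](C)[N:9](C)[CH:7]=[CH:4]1`.

Read from left to right, both reactions drawn here are of one class: each is a 1,3-dipolar cycloaddition of an azimine to an alkyne.

Same in both: the alkyne is the unsubstituted one, with C4 and C7 joined by a triple bond and each carrying one hydrogen. The azimine is a chain of three nitrogens, N5, N3 and N9 in that order. N3 sits in the middle with a methyl and the formal plus charge. N5 is double-bonded to N3 and has a methyl of its own. N9 is single-bonded to N3 and has the formal minus charge.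

Bond changes, also the same for both: two bonds form, N5-C4 and N9-C7, one at each end of the nitrogen chain. Nothing is drawn as breaking. N5-N3 drops to a single bond, and C4-C7 drops to a double bond.

The one changed group is the substituent on N9: a methoxycarbonyl group, attached through its carbonyl carbon, in the methoxycarbonyl member, and a methyl in the methyl member. So the group sits directly on a reacting atom, one that gains a bond.

Each product is a neutral five-membered ring of N9, N3, N5, C4 and C7. The methyl member's ring has a methyl on all three nitrogens. The methoxycarbonyl member's ring has methyls on N3 and N5 and the methoxycarbonyl group on N9.

For either member a barrier is the height above the separated molecules; the kind of energy and the level stay the same throughout: electronic energy, at B3LYP-D3(BJ)/def2-SVP; no structure is optimised anew in the solvent model: the geometries are the gas-phase ones; at 1.0 kcal/mol or less a gap counts as too close to call. In the gas phase one finds a barrier of 6.7 kcal/mol for the methoxycarbonyl member and of 14.6 kcal/mol for the methyl member, a gap of 7.9 kcal/mol with the methoxycarbonyl member as the lower. The barriers in a conductor-like polarizable continuum model of acetonitrile are 11.4 kcal/mol for the methoxycarbonyl member and 18.1 kcal/mol for the methyl member, a gap of 6.7 kcal/mol with the methoxycarbonyl member as the lower. Set against the gas phase, the conductor-like model of acetonitrile moves the methoxycarbonyl member's barrier by +4.7 kcal/mol and the methyl member's by +3.5 kcal/mol: the gap (the methyl member's barrier less the methoxycarbonyl member's) goes from +7.9 kcal/mol to +6.7 kcal/mol and so moves by 1.2 kcal/mol. Over 354 counted pairs, made of 297 reactions of this class, the same change of medium moves a barrier by 3.7 kcal/mol in the median and a pair's gap by 1.1 kcal/mol, sizes without sign; eight of ten gaps move by 2.1 kcal/mol or less; where the gap is called in the gas phase, in 213 pairs, the order holds in the conductor-like model of acetonitrile in 173, turns in 2 and is too close to call in 38; the class's count takes in this pair too. As for a further pair of this class, carry the gap over from the gas phase to the conductor-like model of acetonitrile unchanged and allow 2.1 kcal/mol, which covers eight cases of ten; a barrier by itself moves by 3.7 kcal/mol in the median, at least twice as far as a gap (1.1 kcal/mol); how true the continuum model is lies outside these numbers. With 1.2 kcal/mol, the move of this pair's gap lies within the allowance of 2.1 kcal/mol; the order of the two holds, with the methoxycarbonyl member the lower in the gas phase as in the conductor-like model of acetonitrile.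

How often such an estimate holds was counted on some computed cases of the class; for further cases it may hold less often.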